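A: The forecaster had the structures, the bonds that change, the level, the medium and the question asked. It had no number of the calculation: no energy, no distance, no bond order.

B: Then show me what it had in front of it.

A: This step: `C[C:4](=[CH2:7])[O:6][CH2:8]/[CH:1]=[CH:2]/c1cccc(F)c1>>C[C:4]([CH2:7][C@@H:2](c1cccc(F)c1)[CH:1]=[CH2:8])=[O:6]`.

B: What kind of step is that?

A: The step drawn here, read from left to right, is a Claisen-type [3,3]-sigmatropic rearrangement of an allyl vinyl or allyl aryl ether, sulfide or amine.

B: Walk me through the atoms, from the drawing alone.

A: C7-C2 forms and O6-C8 breaks. C4-O6 rises to a double bond, and C8-C1 rises to a double bond as well. C7-C4 drops to a single bond, and so does C1-C2. The product therefore has a ketone at C4 and a terminal alkene between C1 and C8. The methyl group stands on C4, and the fluorinated aryl group stands on C2. The atoms C7, C4, O6, C8, C1 and C2 make up the ring of six at the transition state, and that ring is a boat.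

B: What did the forecaster make of the boat?

A: The forecaster reasoned that a boat would cost energy against a chair. It thought the two partial bonds would eclipse. It also thought the two allyl-like halves would interact more weakly.

B: And the groups on the ring?

A: The forecaster argued that the methyl on C4 would lower the barrier a little. It reasoned that this group would stabilise positive character at the oxygen end. The forecaster judged that the aryl group would delocalise the character developing at C2. That should favour a long forming bond and an advanced breaking of the carbon-oxygen bond.

B: Where did all of that leave it?

A: The forecaster concluded that the boat would keep the barrier up. It concluded that both partial bonds would be stretched at the saddle point and that the transition state would be central overall.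

B: Start with the geometry, then. Where does the breaking bond stand?

A: The path opens with an O6-C8 distance of 1.42 Å at the reactant end of the path. The optimised saddle point has an O6-C8 distance of 2.01 Å at the transition state. The forecast of 1.98 Å for O6-C8 turned out 0.03 Å too short, which counts as a hit.

B: And the forming bond?

A: In the calculation the same saddle point shows a C7-C2 distance of 2.44 Å. The forecast of 2.30 Å for C7-C2 turned out 0.14 Å too short, which counts as a hit. The path closes with a C7-C2 distance of 1.56 Å at the product end of the path.

B: What motion carries the system across?

A: The saddle point carries a single imaginary frequency of 380i cm-1. Of the stretching of the two forming and breaking bonds in the imaginary mode, O6-C8 makes up 60%.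

B: Now the energy. How high is the climb, and what lies at the end of it?

A: Energies are given in electronic energy at ωB97M-V/def2-TZVP//B3LYP-D3(BJ)/def2-SVP in the gas phase and a barrier is counted from the minimum at the reactant end of the path, unless something else is named. The step carries a reaction energy of -15.8 kcal/mol at ωB97M-V/def2-TZVP//B3LYP-D3(BJ)/def2-SVP in the gas phase, in electronic energy, between the minima at the two ends of the path. The climb comes out as a barrier of 34.8 kcal/mol at ωB97M-V/def2-TZVP//B3LYP-D3(BJ)/def2-SVP in the gas phase, in electronic energy, above the minimum at the reactant end of the path. The blind forecast of 34.0 kcal/mol for the barrier in electronic energy above the minimum at the reactant end of the path at ωB97M-V/def2-TZVP//B3LYP-D3(BJ)/def2-SVP in the gas phase turned out 0.8 kcal/mol too low, which counts as a hit.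

B: Back to the saddle point. How far have the bonds come there?

A: By bond order is meant the Wiberg bond order in the IAO basis, by charge the IAO charge, at B3LYP-D3(BJ)/def2-SVP. The two bonds of the drawing show a C7-C2 bond order of 0.27 at the transition state and an O6-C8 bond order of 0.36. Around C4 stand a C4-O6 bond order of 1.40 and a C7-C4 bond order of 1.47. Around C1 stand a C8-C1 bond order of 1.45 and a C1-C2 bond order of 1.44.

B: What about the charges at the two carbon ends of the ring?

A: C8 carries a charge of -0.04 e on C8 at the reactant end of the path and a charge of -0.13 e on C8 at the transition state. C7 carries a charge of -0.41 e on C7 at the reactant end of the path and a charge of -0.33 e on C7 at the transition state.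

B: Put the bond orders on a scale from reactant to product.

A: On the forming side, C7-C2 has covered 28% of the way to its product bond order. On the breaking side, O6-C8 has covered 62% of the way to its product bond order. Along the path O6-C8 changes before C7-C2. The two bonds also come with a synchronicity of 0.62 at the transition state.

B: And the path as a whole?

A: The path has a single stage. The two forming and breaking bonds have made 45% of their change in bond order on average at the transition state. The blind forecast that the transition state would be central holds: this is a central transition state.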